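The structures as drawn, `CC(C)(C)Oc1cn[c:6]([O:4]/[CH:5]=[N:3]/C)nc1>>CC(C)(C)Oc1cn[c:6]([N:3](C)[CH:5]=[O:4])nc1`, place the pyrimidine carbon C6 between the two ring nitrogens, with a tert-butoxy group on the ring carbon across from it. On the left C6 carries O4, O4 is joined to C5, which bears one hydrogen, and C5 is double-bonded to N3, which bears a methyl group. On the right N3 holds C6, the methyl group and C5, and C5 is double-bonded to O4. To get from one side to the other, C6-N3 forms and C6-O4 breaks; O4-C5 rises to a double bond and C5-N3 drops to a single bond. As drawn, from left to right, this step is a Chapman rearrangement.

How high should the climb be from these structures alone? The forecaster reasoned that the place of C6 between two ring nitrogens would make it strongly electrophilic. It expected those nitrogens to share the negative charge during attack by N3. It thought the remote tert-butoxy group would counteract this only slightly. The forecaster argued that the link through the single carbon C5 would keep N3 from an ideal approach to C6. It concluded that this geometry would outweigh the activated ring. The forecaster expected the product to lie clearly below the reactant. It reasoned that the amide in the product would gain stronger stabilisation from its carbonyl and nitrogen lone pair than the imidate on the left, and that the bond from N3 to the pyrimidine would add conjugation of that lone pair into the ring.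

For what follows, unless something else is named, an energy here is an electronic energy at ωB97M-V/def2-TZVP on geometries from B3LYP-D3(BJ)/def2-SVP in the gas phase and a barrier is counted from the reactant at its lowest located minimum. The saddle point linking the two structures gives a barrier that comes to 37.8 kcal/mol above the reactant at its lowest located minimum, in electronic energy at ωB97M-V/def2-TZVP//B3LYP-D3(BJ)/def2-SVP in the gas phase. The blind forecast of 32.0 kcal/mol for the barrier in electronic energy above the reactant at its lowest located minimum at ωB97M-V/def2-TZVP//B3LYP-D3(BJ)/def2-SVP in the gas phase was 5.8 kcal/mol too low.

That electronic figure is one way of quoting this saddle point, and the other kinds of energy come in turn. The zero-point correction brings a barrier that comes to 36.6 kcal/mol above the reactant at its lowest located minimum, in electronic energy with zero-point energy at ωB97M-V/def2-TZVP//B3LYP-D3(BJ)/def2-SVP in the gas phase. Enthalpy then gives a barrier that comes to 36.3 kcal/mol above the reactant at its lowest located minimum, in enthalpy at ωB97M-V/def2-TZVP//B3LYP-D3(BJ)/def2-SVP in the gas phase. The free energy of activation is the gap in Gibbs free energy between the saddle point and the reactant minimum. The harmonic treatment of the vibrations delivers a barrier that comes to 38.2 kcal/mol above the reactant at its lowest located minimum, in free energy (harmonic, 1 atm) at ωB97M-V/def2-TZVP//B3LYP-D3(BJ)/def2-SVP in the gas phase. With the low modes treated separately, the vibrational count yields a barrier that comes to 37.3 kcal/mol above the reactant at its lowest located minimum, in free energy (low modes after Grimme, 1 atm) at ωB97M-V/def2-TZVP//B3LYP-D3(BJ)/def2-SVP in the gas phase. A change of standard state then leaves the harmonic route at a barrier that comes to 38.2 kcal/mol above the reactant at its lowest located minimum, in free energy (harmonic, 1 M) at ωB97M-V/def2-TZVP//B3LYP-D3(BJ)/def2-SVP in the gas phase. The low-mode route under that change stands at a barrier that comes to 37.3 kcal/mol above the reactant at its lowest located minimum, in free energy (low modes after Grimme, 1 M) at ωB97M-V/def2-TZVP//B3LYP-D3(BJ)/def2-SVP in the gas phase.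

The step leads on to the amide. The path ends with a reaction energy that comes to -15.8 kcal/mol between the minima at the two ends of the path, in electronic energy at ωB97M-V/def2-TZVP//B3LYP-D3(BJ)/def2-SVP in the gas phase. The path also shows a reaction energy that comes to -19.6 kcal/mol between the minima at the two ends of the path, in electronic energy at B3LYP-D3(BJ)/def2-SVP in the gas phase. The calculation also reports a reaction energy that comes to -20.9 kcal/mol between the reactant and the product, each at its lowest located minimum, in electronic energy at ωB97M-V/def2-TZVP//B3LYP-D3(BJ)/def2-SVP in the gas phase. The blind forecast of -17.0 kcal/mol for the reaction energy in electronic energy between the reactant and the product, each at its lowest located minimum at ωB97M-V/def2-TZVP//B3LYP-D3(BJ)/def2-SVP in the gas phase was 3.9 kcal/mol too high.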